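For the step `c1(ccc(cc1)Cl)Oc1c(cc(cc1)NC(c1[c:2](c(SC)ccc1)[O-:3])=O)Cl.Fc1ccc([CH2:1][Br:6])cc1>>c1(ccc(F)cc1)[CH2:1][O:3][c:2]1c(cccc1C(=O)Nc1ccc(Oc2ccc(cc2)Cl)c(c1)Cl)SC.[Br-:6]`, how high is the barrier, and how long are O3-C1 and C1-Br6 in the transition state?

On seeing these structures, the forecaster thought of one step in which O3 attacked C1 and bromide left. The forecaster reasoned that making the new carbon-oxygen bond while releasing bromide would give out energy clearly. It argued that this would favour an early transition state. It expected C1-Br6 to be moderately stretched there and O3-C1 to be long.

For the barrier, the forecaster judged that O3 would be a less eager nucleophile than a simple alkoxide. It reasoned that the negative charge on O3 was spread into the ring with help from the amide carbonyl group. An internal attraction between the amide hydrogen and O3 should steady the reactants. That attraction should survive only in part at the saddle point. The forecaster assumed that the methylthio group would add a small penalty at so long an approach distance. Together these effects should raise the barrier above that of a simple alkoxide. The forecaster expected the benzylic ring to help the transition state by conjugation with C1. The para fluorine was thought to change little.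

Now the calculation. In the drawn reactants, O3 carries the negative charge and is bonded to ring carbon C2, while C1 is the methylene carbon that bears Br6. In the product, O3 is bonded to C1 and bromide stands apart.

The step is a displacement of halide from an alkyl halide by an aryloxide.

Both energies and geometries were taken from the neural network potential OrbMol v2.

The zero is the complex of both partners, with gas-phase electronic energy, save where noted.

For the height of the step, the computation gives a barrier of 19.7 kcal/mol. The blind guess of 13.0 kcal/mol for the barrier came out 6.7 kcal/mol too low. The path started from a single initial conformer.

The geometry around C1 shows an angle O3-C1-Br6 of 166° in the transition state.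

Wiberg bond orders and charges come from GFN2-xTB.

The two bonds at C1 appear with a bond order of 0.41 for O3-C1 in the transition state and a bond order of 0.35 for C1-Br6. The bond from the ring to the oxygen has a bond order of 1.22 for C2-O3.

The lengths answer the remaining part of the question. For the bond that forms, the optimised structures have O3-C1 measuring 1.47 Å at the path's product end and O3-C1 at 1.93 Å at the saddle. The guess of 2.05 Å for O3-C1 was 0.12 Å too long.

For the bond that breaks, the computed structures have a C1-Br6 length of 1.98 Å at the path's start and C1-Br6 at 2.65 Å at the saddle. The forecast of 2.32 Å for C1-Br6 came out 0.33 Å too short. The potential imitates ωB97M-V with def2-TZVPD.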